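Which groups sit on or next to the reacting atoms? The reaction as drawn is `[Cl:8][C:7][Cl:5].C[Si](C)(C)[C:9]#[C:2]S(C)(=O)=O>>C[Si](C)(C)[C:9]1=[C:2](S(C)(=O)=O)[C@@:7]1([Cl:8])[Cl:5]`. One reactant is a single carbon, C7, which carries the two chlorine atoms Cl5 and Cl8 and nothing else. The other reactant has C2 and C9 joined by a triple bond. C9 carries a trimethylsilyl group, bonded through silicon. C2 carries a methylsulfonyl group, bonded through sulfur, and that sulfur also holds two oxygen atoms and a methyl group. Neither C2 nor C9 carries a hydrogen atom, and neither reactant has a formal charge as drawn.

What must change at these atoms? C7 has two bonds in `[Cl:8][C:7][Cl:5]` and four in `C[Si](C)(C)[C:9]1=[C:2](S(C)(=O)=O)[C:7]1([Cl:8])[Cl:5]`. The two new bonds are C7-C2 and C7-C9, and both form in the same step. C9-C2 drops to a double bond.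

What does the product look like as drawn? C7 is bonded to both C2 and C9, and C2 and C9 remain bonded to each other, so a ring closes. The product holds a three-membered carbon ring with one double bond in it. C7 is the ring atom with the two chlorine atoms, and C2 and C9 are the two ring atoms of the double bond. Every atom of both reactants stands in the product, and no fragment leaves.

How high is the barrier of this step?

No structure was relaxed in a solvent: each number there rests on single points at the gas-phase geometries and is set against the gas phase; energies are electronic, at B3LYP-D3(BJ)/def2-SVP, the barrier counted from the complex of the two partners; 0.5 kcal/mol or less counts as about the same. In the calculation this step has a barrier of 3.0 kcal/mol in the gas phase.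

In the conductor-like model acetonitrile raises the barrier by 0.6 kcal/mol and toluene raises it by 0.3 kcal/mol: the second counts as about the same as in the gas phase. On both sides of the reaction as drawn, C9 bears the silicon and C2 the sulfur. In SMD acetonitrile lowers the barrier by 0.3 kcal/mol and toluene lowers it by 0.7 kcal/mol: the first counts as about the same as in the gas phase. Cl5 and Cl8 stand on C7 on both sides as well. Between the conductor-like model and SMD the barrier differs most for toluene: by 1.0 kcal/mol, SMD's being the lower.

Charges are IAO charges. The labelled atoms are C7 with its chlorine atoms Cl5 and Cl8 and the two carbon atoms C2 and C9 of the triple bond: C7-C2 and C7-C9 form, C9-C2 drops to a double bond, and Cl8-C7 and C7-Cl5 are drawn single on both sides. The labelled atoms bear 0.17 e less charge, whatever its sign, at the transition state than at the reactant end of the path. In every 100 steps computed alike whose labelled atoms bear over 0.10 e less charge, signs aside, at the transition state, acetonitrile in the conductor-like model lowers the barrier in 31, raises it in 33 and leaves it about the same in 36: this step belongs to the 33 with the higher barrier; in SMD acetonitrile leaves this step's barrier about the same.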